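Start with the groups on the reacting atoms, in the reaction as drawn: `C[BH-:8](C)[N+:1](C(F)F)=[C:5](C)C>>C[B:8](C)[N:1](C(F)F)[CH:5](C)C`. The step drawn here, read from left to right, is a hydride shift from boron to carbon in the Lewis adduct of a borane and an imine. The step starts from the Lewis adduct of the borane and the imine, and the B-N bond stays; the saddle point and the path are computed here for that adduct alone, in the gas phase. What sits on boron? B8 carries two methyl groups, the hydrogen H8 and the bond to N1, and it bears the formal negative charge. And on nitrogen? N1 carries a difluoromethyl group, the bond to B8 and a double bond to C5, and it bears the formal positive charge. What about the carbon at the other end of that double bond? C5 carries two methyl groups and no hydrogen. Which bonds must change between these atoms? The B8-H8 bond breaks, H8-C5 forms as a new bond, and C5-N1 drops to a single bond. What is new in the product, `C[B:8](C)[N:1]([CH:5](C)C)C(F)F`? C5 now bears the former H8 beside its two methyl groups, B8 has three bonds, and the formal charges are gone. Electronic energies in the gas phase, barriers from the reactant at its lowest located minimum; both levels on geometries from B3LYP-D3(BJ)/def2-SVP. This step's barrier reads 21.5 kcal/mol at B3LYP/def2-SVP and 20.7 kcal/mol at B3LYP-D3(BJ)/def2-SVP, a move by -0.8 kcal/mol. In its class, 108 steps computed alike, the same change comes to 0.0 kcal/mol in the median and to between -0.5 kcal/mol and +0.6 kcal/mol in eight of ten: this step lies under the lower end of that span. In the median the class hardly moves, by 0.0 kcal/mol: what matters is the allowance; for a next step computed alike expect the barrier at B3LYP-D3(BJ)/def2-SVP within 0.6 kcal/mol of its barrier at B3LYP/def2-SVP plus the class's median: for eight of ten or more of the counted steps the allowance was enough. Left as they are, this step's two barriers are 0.8 kcal/mol apart; the sum comes to 21.5 kcal/mol with the median, 0.8 kcal/mol away: outside the allowance. The 108 steps counted include this step.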